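Look at what sits on and next to the reacting atoms in `C=C[C:9]#[N+:8][O-:3].CN(C)C(=O)[C:7]#[N:6]>>C=C[c:9]1[n:8][o:3][c:7](C(=O)N(C)C)[n:6]1`. As drawn, from left to right, this step is a 1,3-dipolar cycloaddition of a nitrile oxide to a nitrile. What do you find on the nitrile oxide? C9 carries a vinyl group and is triply bonded to N8; N8 carries the formal plus charge, and O3, bonded to N8, carries the formal minus charge. And on the nitrile? C7 carries the carbonyl carbon of a dimethylamide group, and N6 is the terminal atom of the C7-N6 triple bond, with no other group on it. Which bonds must be made? You join C9 and O3, the two ends of the nitrile oxide, to the two atoms of the nitrile: the new bond C9-N6 forms between carbon and nitrogen, and the new bond O3-C7 forms between oxygen and carbon. What do you get? A new five-membered ring with no formal charges, in which C9 bears the vinyl group and C7 the dimethylamide group. The triple bonds C9-N8 and N6-C7 of the reactants are now ring bonds. Geometries from B3LYP-D3(BJ)/def2-SVP; on them electronic energies in the gas phase, barriers from the separated molecules. This step's barrier reads 6.9 kcal/mol at B3LYP-D3(BJ)/def2-SVP and 10.7 kcal/mol at ωB97M-V/def2-TZVP, a move by +3.8 kcal/mol. Eight of ten of the 66 steps of its class computed alike show a move between +3.1 kcal/mol and +4.5 kcal/mol, with a median of +3.8 kcal/mol: this step lies inside that span. The barrier at ωB97M-V/def2-TZVP of a next step computed alike is estimated by its barrier at B3LYP-D3(BJ)/def2-SVP with the class's median added, give or take 0.7 kcal/mol: the sum lay that near in eight of ten or more of the steps counted. With nothing added this step's barriers at B3LYP-D3(BJ)/def2-SVP and at ωB97M-V/def2-TZVP lie 3.8 kcal/mol apart; once the median is added the distance is 0.0 kcal/mol (the sum: 10.7 kcal/mol): within the allowance. This step is one of the 66 steps counted.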